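`FC(F)(F)[c:7]1[n:1][n:3][n:6](-c2ccccc2Cl)[n:9]1`

A trifluoromethyl group sits on C7 and a chlorinated phenyl ring sits on N6 in the step drawn as `FC(F)(F)[c:7]1[n:1][n:3][n:6](-c2ccccc2Cl)[n:9]1>>FC(F)(F)[C:7]#[N+:9][N-:6]c1ccccc1Cl.[N:1]#[N:3]`. The chlorine stands on the phenyl carbon next to the one bound to N6. The reactant holds a five-membered ring of one carbon and four nitrogens. C7 has N1 and N9 as its ring neighbours, and N6 has N3 and N9. N9 therefore stands between the two substituted atoms, while N1 and N3 form the adjacent pair that carries no group.

Which bonds must break? N1 and N3 leave as `[N:1]#[N:3]`, and their ties to the rest of the ring are C7-N1 and N6-N3. Both break in the same step. That makes two bonds that break, and no bond forms between atoms that were apart.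

What becomes of the departing pair? N3-N1 is a ring bond in the reactant and a triple bond in the small product as drawn.

What remains of the ring? C7, N9 and N6 stay bound as a chain in `FC(F)(F)[C:7]#[N+:9][N-:6]c1ccccc1Cl`. C7-N9 is a triple bond in that chain as drawn. N9 bears a formal positive charge there, and N6 bears a formal negative one. The neutral ring thus opens to a chain whose two formal charges cancel.

What does each atom keep? C7 is bound to N1, N9 and the trifluoromethyl carbon in the reactant, and to N9 and that carbon in the chain. N6 is bound to N3, N9 and a phenyl carbon in the reactant, and to N9 and that carbon in the chain. N9 keeps both of its neighbours. Every atom of the reactant appears in one of the two products, so nothing is added and nothing is lost.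

How high does the saddle point between these structures stand?

Each number in a solvent rests on single points at the gas-phase geometries, in electronic energy at B3LYP-D3(BJ)/def2-SVP, and is set against the gas phase; the barrier is counted from the minimum at the reactant end of the path; up to 0.5 kcal/mol counts as about the same. For this loss of molecular nitrogen the calculation gives a barrier of 36.8 kcal/mol in the gas phase. In acetonitrile the conductor-like model raises the barrier by 3.5 kcal/mol and SMD raises it by 4.5 kcal/mol. In toluene the conductor-like model raises the barrier by 2.0 kcal/mol and SMD raises it by 2.4 kcal/mol. In the conductor-like model the barrier comes out 1.5 kcal/mol higher in acetonitrile than in toluene.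

The charges are IAO charges. The labelled atoms are C7, which bears the trifluoromethyl group, N6, which bears the phenyl ring, and the ring nitrogens N1, N3 and N9; at them C7-N1 and N6-N3 break, and C7-N9 and N3-N1 end as the triple bonds drawn in the products. Signs aside, the labelled atoms bear 0.50 e less charge at the transition state than at the reactant end of the path. In every 100 steps computed alike whose labelled atoms bear over 0.10 e less charge, signs aside, at the transition state, acetonitrile in the conductor-like model lowers the barrier in 30, raises it in 35 and leaves it about the same in 35: this step belongs to the 35 with the higher barrier; in SMD acetonitrile raises this step's barrier.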